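Let us put both molecules on the board and read them as drawn. The dipole is `C[CH:5]=[N+:7]=[N-:9]`: C5 bears a methyl group and one hydrogen, it is joined to the central nitrogen N7, which is drawn with a positive formal charge, and N7 is joined to the terminal nitrogen N9, drawn with a negative one. Its partner is `C1[CH:3]=[CH:1]1`, a ring of three carbons in which C3 and C1 share the double bond, each of them carries one hydrogen, and an unlabelled methylene carbon bridges the two.

Now we ask which bonds have to change. C5-C3 forms and N9-C1 forms. In the drawing C5-N7 drops to a single bond and C3-C1 drops to a single bond. The whole change on path 1 is `C[CH:5]=[N+:7]=[N-:9].C1[CH:3]=[CH:1]1>>C[C@@H:5]1[N:7]=[N:9][C@@H:1]2C[C@H:3]12`. The reacting atoms C5, N7, N9, C1 and C3 make up a ring of five atoms at the transition state, and the product keeps the small carbon ring fused to the new one along C3-C1.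

Where is the fork? Both paths make the same two bonds between the same atoms. Path 1 ends at `C[C@@H:5]1[N:7]=[N:9][C@@H:1]2C[C@H:3]12` and path 2 at `C[C@@H:5]1[N:7]=[N:9][C@H:1]2C[C@@H:3]12`. The descriptor at C5 is written alike in both, while those at C1 and C3 are swapped. What separates the two products is how the methyl group on C5 stands relative to the methylene bridge.

A forecaster who saw only these structures worked from that difference. The forecaster reasoned that path 1 would set the methyl group on the side of the methylene bridge. It reasoned that path 2 would set the methyl group on the opposite side, with only the hydrogen of C5 toward the bridge. The forecaster argued that the methyl group should come close to the bridge hydrogens on path 1 while the new carbon-carbon bond is still long. It thought that the bridge would offer nothing to the dipole in return. The forecaster expected that path 2 would have the lower barrier.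

Before any energy goes on the board we fix our convention: what follows is electronic energy at ωB97M-V/def2-TZVP on geometries from B3LYP-D3(BJ)/def2-SVP in the gas phase wherever nothing else is named, with each barrier counted from the separated molecules. On the two barriers, the blind forecast that path 2 would have the lower barrier does not hold: the barrier in electronic energy above the separated molecules at ωB97M-V/def2-TZVP//B3LYP-D3(BJ)/def2-SVP in the gas phase on path 1, 7.8 kcal/mol, and that on path 2, 7.7 kcal/mol, are about the same.

Next we write the gap itself under the two arrows: the barrier in electronic energy above the separated molecules at ωB97M-V/def2-TZVP//B3LYP-D3(BJ)/def2-SVP in the gas phase of path 2 and that of path 1 lie 0.1 kcal/mol apart, which counts as about the same. The geometries were optimised at their own level, and there the barrier in electronic energy above the separated molecules at B3LYP-D3(BJ)/def2-SVP in the gas phase on path 1, 4.7 kcal/mol, and that on path 2, 4.7 kcal/mol, are about the same.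

We turn to the saddle points. One remark on definitions belongs here: bond orders are Wiberg bond orders in the IAO basis and charges are IAO charges, at B3LYP-D3(BJ)/def2-SVP. As for the position along the path, the transition state is early in both paths. Setting the two structures side by side, we find that the two paths are about the same in the C5-C3 distance, the N9-C1 distance, the charge on C5, the charge on N9, the charge on C3 and the charge on C1, all at the transition state.

Then the far end of each arrow, the two bicyclic products. Path 1 shows a reaction energy of -67.1 kcal/mol in electronic energy between the separate, relaxed molecules of the two sides at ωB97M-V/def2-TZVP//B3LYP-D3(BJ)/def2-SVP in the gas phase on path 1. Path 2 shows a reaction energy of -68.0 kcal/mol in electronic energy between the separate, relaxed molecules of the two sides at ωB97M-V/def2-TZVP//B3LYP-D3(BJ)/def2-SVP in the gas phase on path 2.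

That leaves the line we write at the bottom of the board, under the fork: path 2 and path 1 lie too close to name a winner.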